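`C/[CH:8]=[CH:2]\O.C=[C:4](C)[NH2:9]`

Two bonds have to be made, C4-C8 and N9-C2, and one has to be given up, C4-N9. The partners are `C/[CH:8]=[CH:2]\O` and `C=[C:4](C)[NH2:9]`, and the product is `C=[C:4](C)[CH:8](C)[CH:2](O)[NH2:9]`. In the enol, C8 carries a methyl group and C2 the hydroxyl group, and a double bond joins the two carbons. In the enamine, C4 holds the amino nitrogen N9, a methyl group and a terminal methylene group. The amino group leaves C4 and ends on C2, while C4 takes up a place on C8. C2-C8 drops to a single bond, and the methylene double bond at C4 stands in the product as it stood in the reactant. The four atoms C4, C8, C2 and N9 are all that take part, and at the saddle point the reacting atoms form a ring of four atoms.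

The saddle point and the minima on both sides of it were optimised at B3LYP-D3(BJ)/def2-SVP in the gas phase, and every other level is a single point on those structures. How high is the barrier of this exchange at the level of the optimisation? What does each of the other three levels make of it? As a convention, what follows is electronic energy at B3LYP-D3(BJ)/def2-SVP in the gas phase wherever nothing else is named, with each barrier counted from the separated molecules. The optimisation itself yields a barrier of 57.2 kcal/mol in electronic energy above the separated molecules at B3LYP-D3(BJ)/def2-SVP in the gas phase. With the dispersion term left out, the calculation finds a barrier of 64.5 kcal/mol in electronic energy above the separated molecules at B3LYP/def2-SVP//B3LYP-D3(BJ)/def2-SVP in the gas phase. Next in the series stands a barrier of 59.8 kcal/mol in electronic energy above the separated molecules at M06-2X/def2-TZVP//B3LYP-D3(BJ)/def2-SVP in the gas phase. The remaining single points give a barrier of 59.1 kcal/mol in electronic energy above the separated molecules at ωB97M-V/def2-TZVP//B3LYP-D3(BJ)/def2-SVP in the gas phase.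

The shifts against the level of the optimisation come in the same order. Going from B3LYP-D3(BJ)/def2-SVP to B3LYP/def2-SVP//B3LYP-D3(BJ)/def2-SVP, in electronic energy in the gas phase, raises the barrier, counted from the separated molecules, by 7.3 kcal/mol. Going from B3LYP-D3(BJ)/def2-SVP to M06-2X/def2-TZVP//B3LYP-D3(BJ)/def2-SVP, in electronic energy in the gas phase, raises the barrier, counted from the separated molecules, by 2.6 kcal/mol. Going from B3LYP-D3(BJ)/def2-SVP to ωB97M-V/def2-TZVP//B3LYP-D3(BJ)/def2-SVP, in electronic energy in the gas phase, raises the barrier, counted from the separated molecules, by 1.9 kcal/mol.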